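`CC(=O)c1ccc([C:3]([N-:2][N+:5]#[C:7]C)=[O:1])cc1`

Bonds to make and break: C7-O1, N2-C3, C7-N5 and C3-O1, all labelled in `CC(=O)c1ccc([C:3]([N-:2][N+:5]#[C:7]C)=[O:1])cc1>>CC(=O)c1ccc(-[c:3]2[n:2][n:5][c:7](C)[o:1]2)cc1`.

The step drawn here, read from left to right, is a ring closure of an N-acyl nitrile imine to a 1,3,4-oxadiazole.

The left side is one molecule, with no partner. Its reacting part is an open chain of five atoms. O1 is double-bonded to C3, C3 is single-bonded to N2, N2 is bonded to N5, and N5 is triple-bonded to C7. The formal charges sit on the two nitrogens: minus on N2, plus on N5. Beyond the chain, C3 carries a benzene ring and C7 carries a methyl group. That benzene ring has a second substituent, an acetyl group, para to C3. Note to self: the molecule holds two carbonyl groups, and only the one with O1 takes part in the change. The acetyl group has no labelled atom.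

Now the changes, bond by bond. C7-O1 is the one new bond, and it joins the two ends of the chain. Nothing on the list breaks outright; the other three bonds change order. C3-O1 drops to a single bond. N2-C3 rises to a double bond. C7-N5, triple on the left, becomes a ring bond on the right.

What is new in the product, `CC(=O)c1ccc(-[c:3]2[n:2][n:5][c:7](C)[o:1]2)cc1`, is a five-membered ring of O1, C3, N2, N5 and C7, and it carries no formal charges. The methyl group on C7, the benzene ring on C3 and the acetyl group on that benzene ring all remain in place.

Electronic energies in the gas phase, barriers from the reactant at its lowest located minimum; both levels on geometries from B3LYP-D3(BJ)/def2-SVP.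

Between B3LYP-D3(BJ)/def2-SVP and B3LYP-D3(BJ)/def2-TZVP this step's barrier moves by -0.6 kcal/mol: from 7.1 kcal/mol to 6.5 kcal/mol.

For that change the class's median is -0.2 kcal/mol over 97 steps computed alike; eight of ten lie between -0.9 kcal/mol and -0.1 kcal/mol; this step lies inside that span.

The class's median move, -0.2 kcal/mol, is small: what counts on a next step of this class computed alike is the allowance: the barrier at B3LYP-D3(BJ)/def2-SVP with the median added came within 0.7 kcal/mol of the barrier at B3LYP-D3(BJ)/def2-TZVP in eight of ten or more of these steps.

For this step too the sum came within the allowance: 6.9 kcal/mol, 0.4 kcal/mol from its barrier at B3LYP-D3(BJ)/def2-TZVP; taken as it is, the barrier at B3LYP-D3(BJ)/def2-SVP misses that at B3LYP-D3(BJ)/def2-TZVP by 0.6 kcal/mol; this step is itself among the 97 steps counted.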